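In `C[N-:9][N+:5]#[C:4]C(C)=O` the reacting carbon C4 carries an acetyl group, the central nitrogen N5 bears the formal positive charge, and the terminal nitrogen N9 carries a methyl group and the formal negative charge. In `[CH:8]#[C:2]C#N` the alkyne carbon C2 carries a cyano group, while C8 carries only hydrogen. The product `CC(=O)[c:4]1[cH:8][c:2](C#N)[n:9](C)[n:5]1` is a five-membered ring in which the cyano-bearing carbon stands next to the methylated nitrogen. Two bonds must be made to reach it: C4-C8 forms and N9-C2 forms.

From the structures one would expect a reactive pair. The forecaster reasoned that the dipole is very reactive and that the cyano group should make the alkyne a ready partner. It reasoned that the acetyl group also draws electrons from the dipole, so that the orbital match would be imperfect. The forecaster thought that placing the cyano group beside the methyl group should put this orientation somewhat above the best arrangement. For the reaction energy the forecaster argued that two pi bonds would be exchanged for two sigma bonds, and that a stable ring would be created directly.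

A convention comes before any energy: barriers are counted from the separated molecules; unless something else is named they are given in electronic energy, in the gas phase, at ωB97M-V/def2-TZVP//B3LYP-D3(BJ)/def2-SVP. For the approach of the two molecules to the saddle point the calculation gives a barrier of 3.3 kcal/mol in electronic energy above the separated molecules at ωB97M-V/def2-TZVP//B3LYP-D3(BJ)/def2-SVP in the gas phase. On the height of that climb, the blind forecast of 10.0 kcal/mol for the barrier in electronic energy above the separated molecules at ωB97M-V/def2-TZVP//B3LYP-D3(BJ)/def2-SVP in the gas phase lies 6.7 kcal/mol over the calculated value. The product side is described by a -117.7 kcal/mol reaction energy in electronic energy between the separate, relaxed molecules of the two sides at ωB97M-V/def2-TZVP//B3LYP-D3(BJ)/def2-SVP in the gas phase. The blind forecast of -82.0 kcal/mol for the reaction energy in electronic energy between the separate, relaxed molecules of the two sides at ωB97M-V/def2-TZVP//B3LYP-D3(BJ)/def2-SVP in the gas phase lies 35.7 kcal/mol over the calculated value.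

The same saddle point carries other numbers at other levels: keeping the structures of the saddle point and of the minima on both sides as B3LYP-D3(BJ)/def2-SVP gave them, the barrier in electronic energy above the separated molecules in the gas phase is -1.8 kcal/mol at B3LYP-D3(BJ)/def2-SVP, 1.3 kcal/mol at B3LYP-D3(BJ)/def2-TZVP, 4.2 kcal/mol at M06-2X/def2-TZVP, 3.7 kcal/mol at ωB97X-D/6-311+G(d,p) and 3.3 kcal/mol at ωB97M-V/def2-TZVP. Taking the geometry's own level as reference, set against B3LYP-D3(BJ)/def2-SVP, B3LYP-D3(BJ)/def2-TZVP//B3LYP-D3(BJ)/def2-SVP raises the barrier, counted from the separated molecules, by 3.1 kcal/mol, both in electronic energy in the gas phase. With another functional, set against B3LYP-D3(BJ)/def2-SVP, M06-2X/def2-TZVP//B3LYP-D3(BJ)/def2-SVP raises the barrier, counted from the separated molecules, by 6.0 kcal/mol, both in electronic energy in the gas phase. Likewise, set against B3LYP-D3(BJ)/def2-SVP, ωB97X-D/6-311+G(d,p)//B3LYP-D3(BJ)/def2-SVP raises the barrier, counted from the separated molecules, by 5.5 kcal/mol, both in electronic energy in the gas phase.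

The medium is varied next. For acetonitrile, going from the gas phase to a conductor-like polarizable continuum model of acetonitrile at B3LYP-D3(BJ)/def2-SVP, in electronic energy, raises the barrier, counted from the separated molecules, by 2.4 kcal/mol, and going from the gas phase to the SMD (solvation model based on density) continuum model of acetonitrile at B3LYP-D3(BJ)/def2-SVP, in electronic energy, raises the barrier, counted from the separated molecules, by 2.1 kcal/mol. For toluene, going from the gas phase to a conductor-like polarizable continuum model of toluene at B3LYP-D3(BJ)/def2-SVP, in electronic energy, raises the barrier, counted from the separated molecules, by 1.3 kcal/mol, and going from the gas phase to the SMD (solvation model based on density) continuum model of toluene at B3LYP-D3(BJ)/def2-SVP, in electronic energy, raises the barrier, counted from the separated molecules, by 1.2 kcal/mol.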